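Start with what you can read off the drawing of this step, `C=[C:2]=[C:3](C)[C:8](C)(N)[C:7](=O)O>>C=[C:2]1[C:3](C)([C:7](=O)O)[C:8]1(C)N`: C8 is a carbon with four substituents, namely a methyl group, an amino group, the carboxylic acid carbon C7 and its neighbour C3. C3 carries a methyl group of its own and is doubly bonded to C2, and C2 is doubly bonded in turn to a terminal methylene group. That makes the reactant an allene with a quaternary amino acid carbon at one end. The steps of its class are taken from two public data sets and computed anew: those in which the same pattern of bonds between the same elements forms, breaks and changes in order.

Which bonds does this step touch? Read the two sides against each other, label by label. C8-C7 breaks, so the carboxylic acid group is lost from C8. C7-C3 forms: the same group, whole, with its carbonyl oxygen and its hydroxyl oxygen on C7, now stands on C3. C8-C2 forms, a new bond between two carbons that stand one atom apart in the reactant, with C3 between them. C3-C2 drops to a single bond. Which atoms take part, then? Four carbons: C2, C3, C7 and C8. At the saddle point these reacting atoms form a ring of four atoms.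

What stays out of it? No hydrogen changes place, the amino group keeps its nitrogen on C8, and neither side carries a formal charge.

And the product, `C=[C:2]1[C:8](C)(N)[C:3]1(C)[C:7](=O)O`? New in it is a three-membered ring of C2, C3 and C8, with the methylene double bond outside the ring on C2: a methylenecyclopropane whose C3 now bears the methyl and carboxylic acid groups and whose C8 bears the methyl and amino groups.

Counted from the minimum at the reactant end of the path: electronic energies, gas phase, geometries from B3LYP-D3(BJ)/def2-SVP throughout. From B3LYP/def2-SVP to B3LYP-D3(BJ)/def2-SVP this step's barrier goes from 74.6 kcal/mol to 74.3 kcal/mol: by -0.3 kcal/mol. Among the 256 steps of its class computed alike the median move is -0.5 kcal/mol; between -1.8 kcal/mol and +0.2 kcal/mol lie eight of ten: this step lies inside that span. A small median move, -0.5 kcal/mol: what counts on a next step of this class computed alike is the allowance, 1.3 kcal/mol around the barrier at B3LYP/def2-SVP with the median added: it held in eight of ten or more of these steps. For this step the sum is 74.1 kcal/mol and the barrier at B3LYP-D3(BJ)/def2-SVP 74.3 kcal/mol: 0.2 kcal/mol apart, within the allowance; with nothing added the two barriers lie 0.3 kcal/mol apart; this step is itself among the 256 steps counted.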